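The bonds to be made in `C[O:1][C:2][O:8]C.O=C1OC[CH:7]=[CH:5]1>>C[O:1][C:2]1([O:8]C)[C@H:5]2C(=O)OC[C@@H:7]12` are C2-C5 and C2-C7. C5-C7 drops to a single bond. As drawn, from left to right, this step is an addition of a singlet carbene to an alkene (cyclopropanation). The carbene, `C[O:1][C:2][O:8]C`, is dimethoxycarbene: C2 is bonded to two atoms, the methoxy oxygens O1 and O8, and bears no hydrogen. The alkene, `O=C1[CH:5]=[CH:7]CO1`, is a lactone, a five-membered ring of four carbon atoms and one oxygen atom. C5 and C7 are the two ends of its ring double bond, and each bears one hydrogen. C5 is bonded to the carbonyl carbon of the ester group. C7 is bonded to the ring methylene carbon, and that carbon is bonded to the ring oxygen of the ester group. New in the product, `C[O:1][C:2]1([O:8]C)[C@@H:7]2COC(=O)[C@@H:5]21`, is a three-membered ring of C2, C5 and C7, fused to the lactone along C5-C7. C2 now has four neighbours: O1, O8, C5 and C7. C5 and C7 are the two ring-fusion carbons, each bonded to C2.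
On geometries from B3LYP-D3(BJ)/def2-SVP throughout: electronic energies in the gas phase, with barriers from the separated molecules. The barrier of this step: 9.6 kcal/mol at B3LYP/def2-SVP; 2.8 kcal/mol at B3LYP-D3(BJ)/def2-SVP; the move, -6.8 kcal/mol. Among the 34 steps of its class computed alike the median move is -5.0 kcal/mol; between -5.6 kcal/mol and -3.8 kcal/mol lie eight of ten: this step lies under the lower end of that span. Take what B3LYP/def2-SVP gives for the barrier of a next step computed alike, add the class's median, and the result estimates the B3LYP-D3(BJ)/def2-SVP barrier within an allowance of 1.2 kcal/mol: eight of ten or more of the counted steps lay inside. This step's own barriers, 9.6 kcal/mol at B3LYP/def2-SVP and 2.8 kcal/mol at B3LYP-D3(BJ)/def2-SVP, differ by 6.8 kcal/mol; the class's median added gives a sum of 4.6 kcal/mol, 1.8 kcal/mol away: outside the allowance. The 34 steps counted include this step.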